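Two bonds have to be made in `O=C1CC[N+:1](=[CH2:8])[N-:4]1.C/[CH:9]=[CH:5]\C=O>>C[C@H:9]1[CH2:8][N:1]2CCC(=O)[N:4]2[C@H:5]1C=O`: C8-C9 and N4-C5. None has to be broken. C8-N1 drops to a single bond, and C9-C5 drops to a single bond.

In `[CH2:8]=[N+:1]1CCC(=O)[N-:4]1` a five-membered ring holds a carbonyl group and two adjacent nitrogen atoms. N1 carries the formal positive charge and the methylene carbon C8, and N4, with the formal negative charge, is bonded to the carbonyl carbon of the ring. In `C/[CH:9]=[CH:5]\C=O` the double bond joins C9, which bears a methyl group, to C5, which bears the formyl group. The three atoms C8, N1 and N4 form the unit that adds to C9 and C5, with N1 in the middle, and the drawing pairs C8 with C9 and N4 with C5. In `C[C@H:9]1[CH2:8][N:1]2CCC(=O)[N:4]2[C@H:5]1C=O` two five-membered rings share the nitrogen-nitrogen bond, and the methyl and formyl groups stand on neighbouring ring carbons. C9 and C5 are both stereocentres in that drawing. The drawing leaves open how the new bonds share the path.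

As drawn, from left to right, this step is a 1,3-dipolar cycloaddition of an azomethine imine to an alkene.

The transition state on this path is endo, with the formyl group as the reference group. Here the level is B3LYP-D3(BJ)/def2-SVP in the gas phase, energies are told in electronic energy and a barrier is measured from the complex of the two partners, save where something else is named. By bond order is meant the Wiberg bond order in the IAO basis, by charge the IAO charge.

The distances to watch are those between C8 and C9 and between N4 and C5. 2% into the stretch of the path in which the bonds change, the electronic energy at B3LYP-D3(BJ)/def2-SVP in the gas phase stands at 3.6 kcal/mol above the complex of the two partners; C8-C9 is 2.61 Å long (bond order 0.09), N4-C5 is 2.76 Å long (0.04).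

Where does the transition state lie on this stretch? The transition state lies at 31% of the stretch of the path in which the bonds change. How high does it stand? The climb comes out as a barrier that comes to 10.7 kcal/mol in electronic energy above the complex of the two partners at B3LYP-D3(BJ)/def2-SVP in the gas phase; beside it stands a barrier that comes to 15.6 kcal/mol in electronic energy above the complex of the two partners at ωB97M-V/def2-TZVP//B3LYP-D3(BJ)/def2-SVP in the gas phase.

Which of the two forming bonds has come further at that saddle point? At the transition state, C8-C9 is further along than N4-C5. How far have the two come by then, taken on average? At the transition state the two forming bonds stand, on average, at 34% of their change in bond order; under 40% counts as early and over 60% as late, so it is early; the per cent of the stretch measures something else, the place on the way.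

Do C8-C9 and N4-C5 change together or one after the other? Along the path N4-C5 lags behind C8-C9. At what places on the path does each bond reach the midpoint of its change? C8-C9 reaches half of its change at 30% of the stretch of the path in which the bonds change, and N4-C5 reaches half of its change at 66% of that stretch. The path runs in two stages through a single transition state, with no minimum between them.

N4 and C5 are the atoms to look at next. 76% into the stretch of the path in which the bonds change, the electronic energy at B3LYP-D3(BJ)/def2-SVP in the gas phase stands at 0.3 kcal/mol above the complex of the two partners; C8-C9 is 1.59 Å long (bond order 0.92), N4-C5 is 1.87 Å long (0.65).

The point at 76% of that stretch is not the path's end: its energy stands 27.7 kcal/mol above the minimum at the product end of the path. The calculation finds a reaction energy of -27.4 kcal/mol in electronic energy between the minima at the two ends of the path at B3LYP-D3(BJ)/def2-SVP in the gas phase.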